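Question: what does the step `FC(F)(F)[C:7](C(F)(F)F)=[O+:3][O-:6].COC(=O)CC[OH:9]>>COC(=O)CC[O:9][C:7](C(F)(F)F)(C(F)(F)F)[O:3][OH:6]` do, bond by bond, and how high is its barrier?

As drawn, C7 carries two trifluoromethyl groups and a double bond to O3, which has a positive formal charge and is joined to O6, which has a negative one. On the other side, O9 carries H9, and two methylene groups lead from O9 to the ester group. The step drawn here, read from left to right, is an addition of the O-H bond of a single water or alcohol molecule across a carbonyl oxide, computed in the gas phase. Partner A is `[O-:6][O+:3]=[C:7](C(F)(F)F)C(F)(F)F`, which bears O3, O6 and C7, and partner B is `COC(=O)CC[OH:9]`, which bears H9 and O9.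

Two bonds must form, C7-O9 and O6-H9, and O9-H9 breaks; C7-O3 drops to a single bond. So the hydrogen passes from O9 to O6 in the same step. How long is each of these bonds at the transition state, how far has each come, which partner gives electrons, and what does it cost to bend each partner into shape?

The bond that breaks starts with O9-H9 at 0.98 Å at the reactant end of the path; the optimised transition state has 1.97 Å for C7-O9 and 1.71 Å for O6-H9 and 1.02 Å for O9-H9 at the transition state. By bond order is meant the Wiberg bond order in the IAO basis, by charge the IAO charge, at B3LYP-D3(BJ)/def2-SVP. Taking the bonds one by one, C7-O9 has covered 28% of the way to its product bond order at the transition state, O6-H9 has covered 19% of the way to its product bond order, and O9-H9 has covered 12% of the way to its product bond order. The same point carries a C7-O9 bond order of 0.34, an O6-H9 bond order of 0.15 and an O9-H9 bond order of 0.69. The bond drawn double in partner A has a C7-O3 bond order of 1.40. The three forming and breaking bonds have made 20% of their change in bond order on average. Where between the two ends does this point lie? The path runs in one stage, and this is an early transition state.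

Which partner gives electrons? Partner B has given up 0.19 e of charge at the transition state, and partner A has taken up 0.19 e of charge at the transition state. The oxygen of partner B that receives C7 carries -0.52 e on O9 at the reactant end of the path and then -0.42 e on O9 at the transition state. The terminal oxygen of partner A carries -0.41 e on O6 at the reactant end of the path and then -0.48 e on O6 at the transition state.

Now the energies: the level is ωB97M-V/def2-TZVP//B3LYP-D3(BJ)/def2-SVP in the gas phase, the energies are given in electronic energy and a barrier is counted from the separated molecules, unless something else is named. What does the bending cost? The electronic distortion energy of partner A at B3LYP-D3(BJ)/def2-SVP in the gas phase, 16.2 kcal/mol, is larger than that of partner B, 6.3 kcal/mol. Against it stands an electronic interaction energy of -31.0 kcal/mol between the two distorted partners at the transition state at B3LYP-D3(BJ)/def2-SVP in the gas phase.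

How high is the barrier? The calculation gives a barrier of -5.5 kcal/mol above the separated molecules, in electronic energy at ωB97M-V/def2-TZVP//B3LYP-D3(BJ)/def2-SVP in the gas phase. Beside it stands a barrier of 2.2 kcal/mol above the complex of the two partners, in electronic energy at ωB97M-V/def2-TZVP//B3LYP-D3(BJ)/def2-SVP in the gas phase. The separated molecules first bind to a complex that lies 7.7 kcal/mol below them; the saddle point lies above that complex and below the separated molecules: hence the minus sign.

Where does the step end? It arrives at `COC(=O)CCOC(OO)(C(F)(F)F)C(F)(F)F`, with a reaction energy of -66.4 kcal/mol between the separate, relaxed molecules of the two sides, in electronic energy at ωB97M-V/def2-TZVP//B3LYP-D3(BJ)/def2-SVP in the gas phase.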